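What could the forecaster see? Only the drawn structures, the list of bonds that change, and the question. No length, no energy, no bond order. I want to retrace that view before I look at anything else.

The reactants are `O=C[CH:1]=[O:4]` and `[OH2:5]`. The product is `O=C[CH2:1][O:4][OH:5]`. I read the bonds off the drawing. C1-H5 forms. O5-O4 forms. O5-H5 breaks. C1-O4 drops to a single bond. The four reacting atoms, C1, H5, O5 and O4, close a ring of four at the saddle point. One molecule stands on the product side.

Now the forecaster's reasoning. The forecaster pictured a one-step addition in the inverted sense, with the hydrogen going to carbon and the oxygen going to oxygen. It reasoned that the polarity of the two partners would work against such a pairing. The forecaster thought the neighbouring formyl group might help the carbon take up the hydrogen, but it thought that this would do nothing for the bond between the two oxygen atoms. The forecaster argued that strong bonds would be traded for a weak one, so it expected a product of much greater energy than the reactants. A small ring with several atoms moving at once should be costly, in the forecaster's view. On both counts it expected a very high barrier. The forecaster inferred a late transition state from the expected energy cost of the product. It expected the new bond from carbon to hydrogen to be fairly short there. The bond between the oxygen atoms should, it thought, be clearly forming while remaining longer than in the product.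

That is the forecast. I commit to it as told and turn to the calculation.

The saddle point and the energies are the RGD1 data set's: electronic energies at B3LYP-D3/TZVP in the gas phase, each side as the set optimised it, each molecule on its own. The set assigned the saddle point to this reaction with a trained classifier and reports no path followed from it at a DFT level. Bond orders (Wiberg, IAO basis) and IAO charges are ours, at B3LYP-D3(BJ)/def2-SVP on the set's geometries.

I begin with the geometry of the ring. The calculation gives 1.32 Å for C1-H5 and 1.81 Å for O5-O4 and 1.39 Å for O5-H5 at the transition state. Next I ask what these lengths amount to in bond order. The calculation gives a bond order of 0.49 for C1-H5, a bond order of 0.68 for O5-O4 and a bond order of 0.37 for O5-H5. The fourth ring bond shows a bond order of 1.24 for C1-O4.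

How far has each bond come? On the two forming bonds: C1-H5 has made 53% of its change in bond order, and O5-O4 has made 69% of its change in bond order. On the breaking bond: O5-H5 has made 58% of its change in bond order. Over all three: the three forming and breaking bonds have made 60% of their change in bond order on average. On the two new bonds side by side: O5-O4 is further along than C1-H5 at the transition state. The calculation also gives a synchronicity of 0.93 at the transition state.

Where does the charge sit in the ring? The calculation puts 0.28 e on H5 at the transition state and -0.44 e on O5. On the carbonyl pair it puts -0.18 e on O4 and -0.11 e on C1.

Now the energies. How high is the saddle point? The calculation gives a 98.8 kcal/mol barrier above the separate reactants. Where does the product stand? The calculation gives a 47.7 kcal/mol reaction energy. For the way back it gives a 51.0 kcal/mol reverse barrier above the product.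

I take the verdicts item by item. On the position of the saddle point: the blind forecast that the transition state would be late holds: the saddle point is late. On the bond from carbon to hydrogen: the blind forecast of 1.38 Å for C1-H5 at the transition state is 0.06 Å longer than the calculated value and counts as a hit. On the bond between the two oxygen atoms: the forecast of 1.80 Å for O5-O4 is 0.01 Å shorter than the calculated value and counts as a hit. On the height of the climb: the blind forecast of 78.0 kcal/mol for the barrier lies 20.8 kcal/mol under the calculated value.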